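`[CH:2]#[N+:8][S-:4].C[C:7](C)=[CH:9]OC(F)(F)F>>C[C:7]1(C)[S:4][N:8]=[CH:2][C@@H:9]1OC(F)(F)F`

`N#CC[C:2]#[N+:8][S-:4].C[C:7](C)=[CH:9]OC(F)(F)F>>C[C:7]1(C)[S:4][N:8]=[C:2](CC#N)[C@H:9]1OC(F)(F)F`

The two reactions drawn here belong to one class: read from left to right, each is a 1,3-dipolar cycloaddition of a nitrile sulfide to an alkene.

In the hydrogen member and the cyanomethyl member alike, the alkene partner is one molecule: C7 and C9 share the double bond, C7 carries two methyl groups, and C9 carries one hydrogen and a trifluoromethoxy group, joined through its oxygen. The dipole in each member is a nitrile sulfide, a chain of C2, N8 and S4, drawn with a triple bond between C2 and N8, a positive formal charge on N8 and a negative one on S4.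

The bond changes are also common to both. C2-C9 forms, joining the carbon end of the dipole to the alkene carbon that bears the trifluoromethoxy group, and S4-C7 forms, joining the sulfur end to the alkene carbon that bears the two methyl groups. No bond is drawn as breaking. C9-C7 drops to a single bond, and C2-N8, triple in the dipole, is drawn double in the product.

The one group that is changed sits on C2, directly on an atom that gains a bond. In the hydrogen member C2 bears a hydrogen; in the cyanomethyl member it bears a cyanomethyl group, whose cyano group is separated from C2 by a methylene.

Each product is a neutral five-membered ring of C2, N8, S4, C7 and C9. The two methyl groups stay on C7, the trifluoromethoxy group stays on C9, drawn as a stereocentre, and the hydrogen or cyanomethyl group stays on C2.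

Electronic energy and the gas phase apply to every barrier here; the two barriers have the same kind of zero: the separated molecules; the geometries come from B3LYP-D3(BJ)/def2-SVP for both levels; which barrier is the lower is said only for gaps over 1.0 kcal/mol.

At M06-2X/def2-TZVP the barrier is 14.5 kcal/mol for the hydrogen member and 10.8 kcal/mol for the cyanomethyl member: the two lie 3.7 kcal/mol apart, and the cyanomethyl member has the lower barrier.

For the hydrogen member the barrier at ωB97M-V/def2-TZVP is 13.2 kcal/mol, for the cyanomethyl member it is 8.9 kcal/mol: the cyanomethyl member has the lower barrier, by 4.3 kcal/mol.

From M06-2X/def2-TZVP to ωB97M-V/def2-TZVP the hydrogen member's barrier moves by -1.3 kcal/mol and the cyanomethyl member's by -1.9 kcal/mol; the cyanomethyl member's barrier less the hydrogen member's makes a gap of -3.7 kcal/mol before the change and of -4.3 kcal/mol after, a move of 0.6 kcal/mol.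

For the 1,039 pairs counted in this class, which 586 reactions make up, 1.3 kcal/mol is the median size of a barrier's move and 0.3 kcal/mol that of a gap's; eight of ten gaps move by 0.5 kcal/mol or less; where the gap is called at M06-2X/def2-TZVP, in 696 pairs, the order holds at ωB97M-V/def2-TZVP in 641, turns in none and is too close to call in 55; this pair is among those counted.

Turning to a further pair of the class, the gap at M06-2X/def2-TZVP carries over to ωB97M-V/def2-TZVP as it is, within 0.5 kcal/mol in eight cases of ten; a single barrier is another matter: its median move, 1.3 kcal/mol, is at least twice the gap's, 0.3 kcal/mol; these numbers are on the change of level alone, not on how true either level is.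

Worked on this pair: a move of 0.6 kcal/mol, beyond the allowance of 0.5 kcal/mol; and the order stands: the lower barrier is the cyanomethyl member's at M06-2X/def2-TZVP and at ωB97M-V/def2-TZVP.

How often such an estimate holds was counted on some computed cases of the class; for further cases it may hold less often.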